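`COC[C:1]([N-:6][N+:8]#[C:2]C)=[O:9]`

Groups at the reacting atoms, for later me. C1 is a carbonyl carbon: it carries the methoxymethyl group through that group's methylene end, O9 as its carbonyl oxygen, and N6. C2 carries a methyl group and sits at the other end of the chain, which runs C1, N6, N8, C2. The reaction as drawn is `COC[C:1]([N-:6][N+:8]#[C:2]C)=[O:9]>>COC[c:1]1[n:6][n:8][c:2](C)[o:9]1`. The step drawn here, read from left to right, is a ring closure of an N-acyl nitrile imine to a 1,3,4-oxadiazole.

The reactant `C[C:2]#[N+:8][N-:6][C:1](=[O:9])COC` has no net charge but holds two formal charges, minus on N6 and plus on N8. N6 sits between C1 and N8, and N8 sits between N6 and C2. N6-C1 is drawn as a single bond, C1-O9 as a double bond and C2-N8 as a triple bond. So the carbonyl oxygen and the methyl-bearing carbon are the two ends that have to meet. C2-O9 forms, and it is the one new bond of the step. It closes the chain through O9. As drawn, nothing breaks: the other three bonds on the list change order. C1-O9 drops to a single bond, N6-C1 gains double-bond character, and C2-N8 goes from a triple bond to a ring bond. N6 and N8 stay bonded to each other throughout.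

The product `COC[c:1]1[n:6][n:8][c:2](C)[o:9]1` is new by its five-membered ring of two carbons, two nitrogens and one oxygen, and its formal charges are gone. C1 now bears the methoxymethyl group, N6 and O9, and C2 bears the methyl group, N8 and O9.

Geometries from B3LYP-D3(BJ)/def2-SVP; on them electronic energies in the gas phase, barriers from the reactant at its lowest located minimum. From M06-2X/def2-TZVP to ωB97M-V/def2-TZVP this step's barrier goes from 8.5 kcal/mol to 5.1 kcal/mol: by -3.4 kcal/mol. For that change the class's median is -3.2 kcal/mol over 97 steps computed alike; eight of ten lie between -3.4 kcal/mol and -3.1 kcal/mol; this step lies at the lower edge of that span. What to allow for on a next step of this class computed alike: 0.2 kcal/mol around the barrier at M06-2X/def2-TZVP with the class's median added, as in eight of ten or more of these steps. For this step too the sum came within the allowance: 5.3 kcal/mol, 0.2 kcal/mol from its barrier at ωB97M-V/def2-TZVP; taken as it is, the barrier at M06-2X/def2-TZVP misses that at ωB97M-V/def2-TZVP by 3.4 kcal/mol; this step is one of the 97 steps counted.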